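As drawn, the reaction is `c1ccc([N-:2][N+:8]#[CH:1])cc1.CS(=O)(=O)[C:3](C)=[CH2:6]>>CS(=O)(=O)[C@@:3]1(C)[N:2](c2ccccc2)[N:8]=[CH:1][CH2:6]1`. In the three-atom chain `[CH:1]#[N+:8][N-:2]c1ccccc1`, the phenyl group sits on N2, N8 stands in the middle, and C1 at the other end carries a hydrogen. In the alkene `[CH2:6]=[C:3](C)S(C)(=O)=O`, C6 is a methylene end, while C3 bears a methyl group and a methylsulfonyl group. This is the methylsulfonyl member. In the methyl member, the alkene is `[CH2:6]=[C:3](C)C`: a second methyl group takes the place of the methylsulfonyl group on C3, and the rest of the drawing stays as it was. C1-C6 and N2-C3 form, so a ring of five atoms closes. The varied group therefore stands directly on an atom that gains a bond, and C6, which gains the other new bond, is its neighbour once removed.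

Three questions are open. How high is the barrier in each member? Does a change on C3 reach N2-C3 alone, or C1-C6 as well? How is charge spread over the atoms that bond to one another?

Unless the sentence names something else, read every energy as electronic energy at ωB97M-V/def2-TZVP on geometries from B3LYP-D3(BJ)/def2-SVP in the gas phase and every barrier as measured from the separated molecules. For this pair, from the methyl member to the methylsulfonyl member the barrier in electronic energy above the separated molecules at ωB97M-V/def2-TZVP//B3LYP-D3(BJ)/def2-SVP in the gas phase goes down by 3.6 kcal/mol, from 7.0 kcal/mol to 3.4 kcal/mol.

Now for the two transition states. By bond order is meant the Wiberg bond order in the IAO basis, by charge the IAO charge, at B3LYP-D3(BJ)/def2-SVP. In the calculation, the transition state is early in both members, and the two members are about the same in the mean share of their change in bond order that the two forming bonds have made and the charge on C1, all at the transition state. Which of the new bonds has come further in the methylsulfonyl member, the one at the substituted carbon or the one at the methylene end? At the transition state of the methylsulfonyl member, N2-C3 is less advanced than C1-C6. How evenly do the two bonds change in each member? The synchronicity at the transition state of the methyl member, 0.74, is larger than that at the transition state of the methylsulfonyl member, 0.65.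

The charges are best read outward from the atom that carries the varied group. On that atom, the charge on C3 at the transition state of the methyl member, 0.06 e, is more positive than that at the transition state of the methylsulfonyl member, -0.23 e. At N2, the atom that bonds to C3, the charge on N2 at the transition state of the methyl member, -0.22 e, is more negative than that at the transition state of the methylsulfonyl member, -0.18 e. At C6, the neighbour of C3 in the alkene, the charge on C6 at the transition state of the methyl member, -0.31 e, is more negative than that at the transition state of the methylsulfonyl member, -0.27 e.

What of the end of the step, with the ring closed? There, the reaction energy in electronic energy between the separate, relaxed molecules of the two sides at ωB97M-V/def2-TZVP//B3LYP-D3(BJ)/def2-SVP in the gas phase for the methyl member, -65.7 kcal/mol, is higher than that for the methylsulfonyl member, -68.5 kcal/mol. For the barriers, one comparison remains: the barrier in electronic energy above the separated molecules at B3LYP-D3(BJ)/def2-SVP in the gas phase for the methyl member, 2.6 kcal/mol, is higher than that for the methylsulfonyl member, -3.5 kcal/mol.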